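`C=[C:4](/[N:5]=[CH:1]/N)[O:3]C`

A methoxy group and a methylene end sit on C4, and an amino group and one hydrogen sit on C1, in the step `C=[C:4](/[N:5]=[CH:1]/N)[O:3]C>>C=[C:4]=[N:5][CH:1](N)[O:3]C`. Its class: steps of two public data sets, computed anew, in which bonds between the same elements form, break and change their order in the same pattern.

The reactant `C=[C:4](/[N:5]=[CH:1]/N)[O:3]C` is an open chain with no ring in it. Its backbone runs from the methylene end through C4 and N5 to C1 and finishes in the amino group. Two double bonds are drawn in it, one between the methylene carbon and C4, the other between N5 and C1, and N5 stands between the two reacting carbons. C4 has three neighbours, all of them heavy atoms: the methylene carbon, the methoxy oxygen O3 and N5. N5 carries no hydrogen and has only C4 and C1 as neighbours. O3 is bonded to C4 and to its methyl group, and C4 and N5 lie between O3 and C1 along the chain. Reactant and product are isomers, and neither carries a formal charge. No hydrogen changes its place, and the methyl group stays on O3.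

The methoxy group changes carbons: C4-O3 breaks and C1-O3 forms. C1-N5 drops to a single bond, and C4-N5 rises to a double bond. At the saddle point the reacting atoms C1, O3, C4 and N5 form a ring of four atoms.

The product `C=[C:4]=[N:5][CH:1](N)[O:3]C` is a ketenimine: C4 now bears two double bonds, one to the methylene carbon and one to N5, and C1 bears four single bonds, to hydrogen, the amino group, the methoxy oxygen and N5.

On geometries from B3LYP-D3(BJ)/def2-SVP throughout: electronic energies in the gas phase, with barriers from the minimum at the reactant end of the path. This step's barrier is 62.3 kcal/mol at B3LYP/def2-SVP and 61.5 kcal/mol at B3LYP-D3(BJ)/def2-SVP: it moves by -0.8 kcal/mol. In its class, 72 steps computed alike, the same change comes to -0.7 kcal/mol in the median and to between -1.3 kcal/mol and -0.2 kcal/mol in eight of ten: this step lies inside that span. Add the class's median to a barrier at B3LYP/def2-SVP: in eight of ten or more of these steps the sum lay within 0.6 kcal/mol of the barrier at B3LYP-D3(BJ)/def2-SVP; on a next step of the class allow for as much. For this step too the sum came within the allowance: 61.6 kcal/mol, 0.1 kcal/mol from its barrier at B3LYP-D3(BJ)/def2-SVP; with nothing added the two barriers lie 0.8 kcal/mol apart; this step is itself among the 72 steps counted.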